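Bonds to make and break in `Cl[C:2]#[N+:6][O-:7].CN(C)C(=O)[C:5]#[N:1]>>CN(C)C(=O)[c:5]1[o:7][n:6][c:2](Cl)[n:1]1`: C2-N1 and O7-C5 have to be made, and no bond has to break outright. The step drawn here, read from left to right, is a 1,3-dipolar cycloaddition of a nitrile oxide to a nitrile.

Note to self, take the partners one at a time. The nitrile oxide is `Cl[C:2]#[N+:6][O-:7]`, a chain of three labelled atoms: C2, N6, O7. C2 carries the chlorine and is triply bonded to N6. N6 has a formal positive charge, O7 a formal negative charge, and the two are joined by a single bond as drawn. The chlorine is the one substituent on this molecule, and it stands on the carbon end of the chain.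

The nitrile is `CN(C)C(=O)[C:5]#[N:1]`. C5 is triply bonded to N1, and N1 is a terminal atom with nothing else on it. C5 bears the carbonyl carbon of a dimethylamide group, which puts the cyano group and the amide carbonyl directly side by side. That carbonyl carbon and the amide nitrogen with its two methyl groups carry no labels and stay outside the bonds that change.

Each partner brings a pair of ends: C2 and O7 from the nitrile oxide, N1 and C5 from the nitrile. The pairing is carbon to nitrogen at C2-N1 and oxygen to carbon at O7-C5. C2-N6 and N1-C5, both triple as drawn, end up as ring bonds. The product is `CN(C)C(=O)[c:5]1[o:7][n:6][c:2](Cl)[n:1]1`: a new five-membered ring, free of formal charges as drawn, with the chlorine on C2 and the dimethylamide group on C5.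

Geometries from B3LYP-D3(BJ)/def2-SVP; on them electronic energies in the gas phase, barriers from the separated molecules. From M06-2X/def2-TZVP to ωB97M-V/def2-TZVP this step's barrier goes from 12.3 kcal/mol to 8.9 kcal/mol: by -3.4 kcal/mol. Of its class 56 steps are computed alike: for them that move has a median of -2.9 kcal/mol, and eight of ten lie between -3.3 kcal/mol and -2.1 kcal/mol: this step lies under the lower end of that span. The barrier at M06-2X/def2-TZVP with the class's median added came within 0.8 kcal/mol of the barrier at ωB97M-V/def2-TZVP in eight of ten or more of these steps: allow for as much on a next step of the class. For this step the sum is 9.4 kcal/mol and the barrier at ωB97M-V/def2-TZVP 8.9 kcal/mol: 0.5 kcal/mol apart, within the allowance; the allowance is the longer of the span's two sides, so a step beyond the span's nearer end can still lie within the allowance; taken as it is, the barrier at M06-2X/def2-TZVP misses that at ωB97M-V/def2-TZVP by 3.4 kcal/mol; this step is one of the 56 steps counted.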